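`C[S:4]C1CC1.Fc1cc(F)cc([C:9](=[O:2])[O:6][OH:7])c1`

The sulfur atom S4 in `CSC1CC1` is bonded to two carbons: a methyl group on one side and a cyclopropyl group on the other. It bears no oxygen and no hydrogen. In the partner `[O:2]=[C:9]([O:6][OH:7])c1cc(F)cc(F)c1` the carbon C9 stands on a benzene ring with fluorine at both positions meta to it. C9 carries a doubly bonded oxygen, O2, and a singly bonded oxygen, O6. O6 is joined to a second oxygen, O7, and O7 bears the hydrogen H7. The labelled reaction is `C[S:4]C1CC1.Fc1cc(F)cc([C:9](=[O:2])[O:6][OH:7])c1>>C[S@@:4](C1CC1)=[O:7].Fc1cc(F)cc([C:9]([OH:2])=[O:6])c1`. As drawn, from left to right, this step is an oxidation of a sulfide or thiophene at sulfur by a peracid.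

Two bonds form and two break as drawn. The new ones are S4-O7 and H7-O2; the ones lost are O7-O6 and O7-H7. Oxygen O7 passes from the peracid group to sulfur, and H7 passes from O7 to O2, the oxygen doubly bonded to C9 in the peracid. Around C9 the two oxygens trade roles: C9-O2 drops to a single bond, and O6-C9 rises to a double bond. The fluorines, the benzene ring, the methyl group and the cyclopropyl group take no part in these bond changes as drawn. The sulfur product has O7 doubly bonded to S4 and is drawn with a defined configuration at that centre. The other product is a difluorobenzoic acid.

The geometries come from B3LYP-D3(BJ)/def2-SVP; the barriers, electronic energies in the gas phase, count from the complex of the two partners. The barriers here count from the complex to which the two molecules first bind: at B3LYP-D3(BJ)/def2-SVP it lies 10.4 kcal/mol below them, and from them the barrier would read -0.4 kcal/mol, a negative number. The depth of the complex is no sharp number here: in a double-zeta basis close partners borrow each other's basis functions, and that lowers both the complex and the transition state by a few kcal/mol against the separated molecules. From B3LYP-D3(BJ)/def2-SVP to ωB97M-V/def2-TZVP this step's barrier goes from 10.0 kcal/mol to 17.2 kcal/mol: by +7.2 kcal/mol. Its class, 75 steps computed alike, has a median of +6.7 kcal/mol for that change, with eight of ten from +6.0 kcal/mol to +8.0 kcal/mol: this step lies inside that span. In eight of ten or more of these steps the class's median, added to the barrier at B3LYP-D3(BJ)/def2-SVP, gave the barrier at ωB97M-V/def2-TZVP to within 1.3 kcal/mol: on a next step of the class computed alike allow for that much. On this step itself 10.0 kcal/mol with the median added gives 16.7 kcal/mol, 0.5 kcal/mol from the 17.2 kcal/mol at ωB97M-V/def2-TZVP: within that allowance; with nothing added the two barriers lie 7.2 kcal/mol apart; this step is itself among the 75 steps counted.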